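`C[C@H:3]([C:6](CC#N)=[O:2])[Si:7](C)(C)C>>C/[CH:3]=[C:6](\CC#N)[O:2][Si:7](C)(C)C`

`C[C@@H:3]([C:6](C1CC1)=[O:2])[Si:7](C)(C)C>>C/[CH:3]=[C:6](\C1CC1)[O:2][Si:7](C)(C)C`

Taken from left to right as drawn, the one reaction is a 1,3-shift of a silyl group from carbon to oxygen and so is the other.

The single change between the two structures is the group on C6: the cyanomethyl member carries a methylene carbon bearing a cyano group there, and the cyclopropyl member carries a three-membered carbon ring, attached to C6 through one of its ring carbons. On the left-hand side of each reaction stands a ketone. C6 is double-bonded to O2 and single-bonded to C3, and C3 bears a methyl group, a hydrogen and the trimethylsilyl group, whose silicon is Si7. On the right-hand side of each reaction stands a silyl enol ether, in which the trimethylsilyl group is attached through Si7 to O2. The same bonds change in both members. Si7-O2 is a new bond, and Si7-C3 is lost. C3-C6 rises to a double bond, and C6-O2 drops to a single bond. On both sides of each reaction, the changed group stands directly on C6, an atom whose bonds change. It is therefore next to C3 and O2 through C6, and it has no bond to Si7 on either side.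

Lower means further towards the negative; at 1.0 kcal/mol or less apart, two reaction energies are too close to call; either member's reaction energy is a difference between the reactant and the product, each at its lowest located minimum: right-hand side less left-hand side; only the kind of energy changes; level and medium stay B3LYP-D3(BJ)/def2-SVP and the gas phase; the four numbers rest on the structures optimised at B3LYP-D3(BJ)/def2-SVP, on which the harmonic frequencies are computed at the same level; the zero-point-corrected energy of a molecule is its electronic energy together with what its harmonic vibrations hold at absolute zero.

The reaction energies in electronic energy are -9.4 kcal/mol (the cyanomethyl member) and -6.2 kcal/mol (the cyclopropyl member); the cyanomethyl member's reaction energy is the lower of the two, by 3.2 kcal/mol.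

The cyanomethyl member's reaction energy in the zero-point-corrected energy amounts to -9.7 kcal/mol, the cyclopropyl member's to -6.7 kcal/mol; the difference comes to 3.0 kcal/mol, and the lower value belongs to the cyanomethyl member.

Subtracting the cyanomethyl member's reaction energy from the cyclopropyl member's gives the energy of a formal exchange: the cyclopropyl member's reaction forwards, the cyanomethyl member's backwards.

The shifts from electronic energy to the zero-point-corrected energy are -0.3 kcal/mol (the cyanomethyl member) and -0.5 kcal/mol (the cyclopropyl member); the difference between the two changes by 0.2 kcal/mol, from +3.2 kcal/mol to +3.0 kcal/mol.

Within the class (196 counted pairs from 185 reactions), the median shift of a reaction energy is 0.2 kcal/mol in size, the median change of a difference 0.2 kcal/mol; eight in ten differences change by 0.4 kcal/mol or less; a lower member is named in electronic energy in 145 pairs; in the zero-point-corrected energy that member stays lower in 143, gives way in none, and the call is too close in 2; this pair is part of that count.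

If the pair is a new one of this class, the difference in electronic energy serves as the estimate in the zero-point-corrected energy, to within 0.4 kcal/mol eight times out of ten; the lower member stays the lower in 143 of 145 pairs that can be ranked; for a single reaction energy the median shift, 0.2 kcal/mol, is not above the 0.2 kcal/mol by which a difference changes; agreement between the two settings is counted; the accuracy of the harmonic treatment is a separate matter.

The rule, applied to this pair, misses by 0.2 kcal/mol, within the 0.4 kcal/mol allowed; in electronic energy as in the zero-point-corrected energy, the lower reaction energy belongs to the cyanomethyl member.

How often such an estimate holds was counted on some computed cases of the class; for further cases it may hold less often.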